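`C/[N:1]=[C:3](\C)[O:6][C:4](=O)c1ccccc1Cl>>C[N:1]([C:3](C)=[O:6])[C:4](=O)c1ccccc1Cl`

`COc1ccc([C:4](=O)[O:6]/[C:3](C)=[N:1]/C)cc1>>COc1ccc([C:4](=O)[N:1](C)[C:3](C)=[O:6])cc1`

Each of the two reactions drawn here, read from left to right, is a Mumm rearrangement.

The one change between the two structures is the aryl group on C4: the 2-chlorophenyl member has a 2-chlorophenyl group there, and the 4-methoxyphenyl member has a 4-methoxyphenyl group. Everything else in the drawings is the same. Each starting molecule is an acyl imidate. C3 carries a methyl group, a double bond to N1 and a single bond to O6. N1 carries a methyl group of its own, and O6 links C3 to C4, the carbonyl carbon of the aroyl group.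

In both reactions, N1-C4 forms and O6-C4 breaks, so the aroyl group changes hands from oxygen to nitrogen. C3-O6 rises to a double bond, and C3-N1 drops to a single bond. C4 keeps its carbonyl oxygen and its ring throughout.

The changed group is bonded directly to C4, an atom that gains one bond and loses another in this step. In the 2-chlorophenyl member, the chlorine stands on the ring carbon next to the one bonded to C4. In the 4-methoxyphenyl member, the methoxy group stands on the ring carbon straight across from that one.

Each product is an imide. Its N1 bears the methyl group, the acetyl group built from C3 and O6, and the C4 carbonyl with its aryl ring.

Each structure is optimised at B3LYP-D3(BJ)/def2-SVP, and the harmonic frequencies are computed on it at the same level; both members' barriers are counted from the reactant at its lowest located minimum; all barriers here come from one level, B3LYP-D3(BJ)/def2-SVP, in the gas phase; which barrier is the lower is said only for gaps over 1.0 kcal/mol; a free energy here means 298.15 K and an ideal gas at 1 atm for every molecule.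

In electronic energy the barrier is 17.3 kcal/mol for the 2-chlorophenyl member and 21.9 kcal/mol for the 4-methoxyphenyl member: the two lie 4.6 kcal/mol apart, and the 2-chlorophenyl member has the lower barrier.

The barriers in free energy are 17.4 kcal/mol for the 2-chlorophenyl member and 20.6 kcal/mol for the 4-methoxyphenyl member: the 2-chlorophenyl member has the lower one, by 3.2 kcal/mol.

The 2-chlorophenyl member's barrier moves by +0.1 kcal/mol from electronic energy to free energy, the 4-methoxyphenyl member's by -1.3 kcal/mol: the gap (the 4-methoxyphenyl member's barrier less the 2-chlorophenyl member's) goes from +4.6 kcal/mol to +3.2 kcal/mol and so moves by 1.4 kcal/mol.

Taking the counted pairs of the class together, 136 pairs of 109 reactions, the same change of the kind of energy moves a barrier by 0.2 kcal/mol in the median and a pair's gap by 0.3 kcal/mol, sizes without sign; eight of ten gaps move by 0.6 kcal/mol or less; of the 70 pairs whose gap is called in electronic energy, the order is kept in free energy by 66, turned round by none and too close to call for 4; this pair is one of those counted.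

With a further pair of the class in view, what the gap is in electronic energy serves as the estimate in free energy, and 0.6 kcal/mol is what eight of ten keep within; a barrier by itself moves by 0.2 kcal/mol in the median, no further than a gap (0.3 kcal/mol); what is counted is how the change of the kind of energy carries through a pair, not the error of the harmonic treatment.

With 1.4 kcal/mol, the move of this pair's gap lies beyond the 0.6 kcal/mol that eight of ten keep; the 2-chlorophenyl member has the lower barrier in electronic energy and in free energy alike: the order holds.

How often such an estimate holds was counted on some computed cases of the class; for further cases it may hold less often.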